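Start with what the drawing shows, and take nothing else for granted: `Clc1ccccc1[N:9]=[N+:5]=[N-:2].FC(F)(F)OC[C:8]#[CH:4]>>FC(F)(F)OC[c:8]1[n:9](-c2ccccc2Cl)[n:5][n:2][cH:4]1`. N9 carries an ortho-chlorophenyl ring, and N2 is the bare end of the azide. C4 carries the alkyne hydrogen, while C8 carries a methylene bonded to the trifluoromethoxy group. Two bonds form, N9-C8 and N2-C4. The product `FC(F)(F)OCc1cnnn1-c1ccccc1Cl` holds a five-membered ring, with the aryl-bearing nitrogen next to the carbon with the side chain.

As drawn, from left to right, this step is a 1,3-dipolar cycloaddition of an azide to an alkyne.

What could be foreseen from these structures alone? The forecaster thought that the aryl ring and the side chain would sit close together in this orientation. It reasoned that the trifluoromethoxy group would act only weakly on the alkyne through the methylene. The forecaster judged that an uncatalysed reaction of a terminal alkyne with an aryl azide would need considerable thermal activation. It concluded that the barrier should lie in the upper part of the range for this class. The forecaster expected a strongly downhill step, since both pi systems would be consumed as the triazole is made.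

What must be fixed before any barrier can be quoted? A kind of energy, a zero, a level and a medium all have to be named. What follows is electronic energy at ωB97M-V/def2-TZVP on geometries from B3LYP-D3(BJ)/def2-SVP in the gas phase, with each barrier counted from the separated molecules, wherever nothing else is named. The climb to the saddle point comes out as a 15.2 kcal/mol barrier above the separated molecules, in electronic energy at ωB97M-V/def2-TZVP//B3LYP-D3(BJ)/def2-SVP in the gas phase. The blind forecast of 24.0 kcal/mol for the barrier in electronic energy above the separated molecules at ωB97M-V/def2-TZVP//B3LYP-D3(BJ)/def2-SVP in the gas phase lies 8.8 kcal/mol over the calculated value.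

Is that bare electronic figure the one to quote? Vibrations enter next, and the calculation arrives at a 16.0 kcal/mol barrier above the separated molecules, in electronic energy with zero-point energy at ωB97M-V/def2-TZVP//B3LYP-D3(BJ)/def2-SVP in the gas phase. Thermal terms then bring a 15.5 kcal/mol barrier above the separated molecules, in enthalpy at ωB97M-V/def2-TZVP//B3LYP-D3(BJ)/def2-SVP in the gas phase.

The free energy of activation is the difference in free energy between the saddle point and the separated molecules in their standard state. Its harmonic form comes to a 29.8 kcal/mol barrier above the separated molecules, in free energy (harmonic, 1 atm) at ωB97M-V/def2-TZVP//B3LYP-D3(BJ)/def2-SVP in the gas phase. What of the low modes? Their treatment brings a 30.7 kcal/mol barrier above the separated molecules, in free energy (low modes after Grimme, 1 atm) at ωB97M-V/def2-TZVP//B3LYP-D3(BJ)/def2-SVP in the gas phase. The standard state must be named as well. The harmonic treatment now stands at a 27.9 kcal/mol barrier above the separated molecules, in free energy (harmonic, 1 M) at ωB97M-V/def2-TZVP//B3LYP-D3(BJ)/def2-SVP in the gas phase. The low modes give a 28.8 kcal/mol barrier above the separated molecules, in free energy (low modes after Grimme, 1 M) at ωB97M-V/def2-TZVP//B3LYP-D3(BJ)/def2-SVP in the gas phase.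

Where does the step lead? The calculation places the two sides at a -76.6 kcal/mol reaction energy between the separate, relaxed molecules of the two sides, in electronic energy at ωB97M-V/def2-TZVP//B3LYP-D3(BJ)/def2-SVP in the gas phase. The blind forecast of -62.0 kcal/mol for the reaction energy in electronic energy between the separate, relaxed molecules of the two sides at ωB97M-V/def2-TZVP//B3LYP-D3(BJ)/def2-SVP in the gas phase lies 14.6 kcal/mol over the calculated value. The path's ends show a -68.7 kcal/mol reaction energy between the minima at the two ends of the path, in electronic energy at ωB97M-V/def2-TZVP//B3LYP-D3(BJ)/def2-SVP in the gas phase. The geometry level gives a -64.4 kcal/mol reaction energy between the minima at the two ends of the path, in electronic energy at B3LYP-D3(BJ)/def2-SVP in the gas phase.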